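Given one diene and one alkene that can join in four ways, does a computed barrier single out one of those ways? The diene `Cl[C:2]1=[CH:6]CC[CH:9]=[CH:1]1` has a six-membered ring with chlorine on C2, and its two ends are C6 and C9. The alkene `NC(=O)[CH:8]=[CH2:4]` carries the amide group on C8 and has a methylene end at C4. Two pairings of these ends are open. On the para paths, C6 bonds to C4 and C9 bonds to C8. On the meta paths, C6 bonds to C8 and C9 bonds to C4. In the new ring, C2 and C8 stand opposite each other on the para paths, while on the meta paths C6 lies between them.

Each pairing then goes by two names, endo and exo. The endo para path runs `Cl[C:2]1=[CH:6]CC[CH:9]=[CH:1]1.NC(=O)[CH:8]=[CH2:4]>>NC(=O)[C@H:8]1[C@@H:9]2CC[C@@H:6]([C:2](Cl)=[CH:1]2)[CH2:4]1`, and the endo meta path runs `Cl[C:2]1=[CH:6]CC[CH:9]=[CH:1]1.NC(=O)[CH:8]=[CH2:4]>>NC(=O)[C@@H:8]1[C@H:6]2CC[C@H:9]([CH:1]=[C:2]2Cl)[CH2:4]1`. The exo para path ends in `NC(=O)[C@H:8]1[CH2:4][C@H:6]2CC[C@@H:9]1[CH:1]=[C:2]2Cl`, and the exo meta path ends in `NC(=O)[C@@H:8]1[CH2:4][C@H:9]2[CH:1]=[C:2](Cl)[C@@H:6]1CC2`. On all four, C2-C1 rises to a double bond, while C6-C2, C1-C9 and C4-C8 each drop to a single bond. At each transition state the reacting atoms form a ring of six atoms.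

Three questions are open. How far have the new bonds come at each transition state, how high is each barrier, and what sets the paths apart? The charges are IAO charges and the bond orders are of Wiberg's kind, in the IAO basis, at B3LYP-D3(BJ)/def2-SVP.

Consider the geometry of the endo para path, where the calculation has C6-C4 at 2.13 Å and C9-C8 at 2.44 Å at the transition state of the endo para path. Barriers are counted from the separated molecules; unless something else is named they are given in electronic energy, in the gas phase, at ωB97M-V/def2-TZVP//B3LYP-D3(BJ)/def2-SVP. The endo para path has a barrier of 17.5 kcal/mol in electronic energy above the separated molecules at ωB97M-V/def2-TZVP//B3LYP-D3(BJ)/def2-SVP in the gas phase on the endo para path. Changing the pairing, the optimised structure shows C6-C8 at 2.39 Å and C9-C4 at 2.16 Å at the transition state of the endo meta path. This path has a barrier of 18.1 kcal/mol in electronic energy above the separated molecules at ωB97M-V/def2-TZVP//B3LYP-D3(BJ)/def2-SVP in the gas phase on the endo meta path. Now the exo name: the computed structure has C6-C4 at 2.11 Å and C9-C8 at 2.47 Å at the transition state of the exo para path. That path comes to a barrier of 16.6 kcal/mol in electronic energy above the separated molecules at ωB97M-V/def2-TZVP//B3LYP-D3(BJ)/def2-SVP in the gas phase on the exo para path. The remaining structure shows C6-C8 at 2.38 Å and C9-C4 at 2.17 Å at the transition state of the exo meta path. This path has a barrier of 17.1 kcal/mol in electronic energy above the separated molecules at ωB97M-V/def2-TZVP//B3LYP-D3(BJ)/def2-SVP in the gas phase on the exo meta path.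

Over all four paths the calculation comes to a range of 1.5 kcal/mol between the lowest and the highest value of the barrier in electronic energy above the separated molecules at ωB97M-V/def2-TZVP//B3LYP-D3(BJ)/def2-SVP in the gas phase in the series. For the two exo paths, the barrier in electronic energy above the separated molecules at ωB97M-V/def2-TZVP//B3LYP-D3(BJ)/def2-SVP in the gas phase of the exo para path and that of the exo meta path lie 0.5 kcal/mol apart, which counts as about the same. The exo para path and the exo meta path lie too close to name a winner. Within the para pairing, the barrier in electronic energy above the separated molecules at ωB97M-V/def2-TZVP//B3LYP-D3(BJ)/def2-SVP in the gas phase on the endo para path, 17.5 kcal/mol, and that on the exo para path, 16.6 kcal/mol, are about the same. Within the meta pairing, the barrier in electronic energy above the separated molecules at ωB97M-V/def2-TZVP//B3LYP-D3(BJ)/def2-SVP in the gas phase on the exo meta path, 17.1 kcal/mol, and that on the endo meta path, 18.1 kcal/mol, are about the same.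

What, then, can be said of the transition states themselves? How far has the whole change gone? The transition state is early in all four paths. Which new bond has come further on the para paths? At the transition state of the endo para path, C6-C4 is further along than C9-C8, and at the transition state of the exo para path, C9-C8 is less advanced than C6-C4. And the two distances on the meta paths? C9-C4 at the transition state of the exo meta path, 2.17 Å, is shorter than C6-C8, 2.38 Å, and C9-C4 at the transition state of the endo meta path, 2.16 Å, is shorter than C6-C8, 2.39 Å.

What do the two alkene carbons carry on the exo paths? The exo para path has a charge of -0.24 e on C4 at the transition state of the exo para path beside a charge of -0.22 e on C8. The exo meta path has a charge of -0.21 e on C8 at the transition state of the exo meta path beside a charge of -0.25 e on C4.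

Now the reaction energies. In rising order of the reaction energy in electronic energy between the separate, relaxed molecules of the two sides at ωB97M-V/def2-TZVP//B3LYP-D3(BJ)/def2-SVP in the gas phase: the exo meta path, -40.2 kcal/mol, and the exo para path, -40.2 kcal/mol, and the endo meta path, -39.5 kcal/mol, and the endo para path, -39.5 kcal/mol, about the same.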